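Three bonds are drawn as changing in `CCC[CH2:9][C@H:6](C)[O:5][C:4](SC)=[S:1]>>CCC/[CH:9]=[CH:6]\C.CS[C:4](=[O:5])[SH:1]`: H9-S1 forms, while H9-C9 and C6-O5 break. As drawn, from left to right, this step is a Chugaev elimination. The reactant `CCC[CH2:9][C@H:6](C)[O:5][C:4](=[S:1])SC` carries S1 as a sulfur atom doubly bonded to C4. C4 also bears a methylthio group and O5, and O5 links C4 to C6. C6 bears a methyl group and is joined to C9, the methylene carbon that holds H9 and a propyl chain. Reading across to the products, C9-C6 rises to a double bond in the alkene `C/[CH:6]=[CH:9]\CCC`. In the second product, `CS[C:4](=[O:5])[SH:1]`, O5-C4 rises to a double bond and C4-S1 drops to a single bond, with the former H9 now on S1. The transition state has a ring of six atoms, made up of H9, S1, C4, O5, C6 and C9.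

One saddle point can be quoted with several barriers, all of them correct. How high is this one above the reactant? How far does the figure move when the same structures are taken to other levels of theory? What does a continuum solvent do to it? And where does the path end, measured from its start?

The setting, unless another is named: electronic energy, ωB97M-V/def2-TZVP//B3LYP-D3(BJ)/def2-SVP, the gas phase, with a barrier measured from the reactant at its lowest located minimum. For this step the calculation finds a barrier that comes to 37.4 kcal/mol in electronic energy above the reactant at its lowest located minimum at ωB97M-V/def2-TZVP//B3LYP-D3(BJ)/def2-SVP in the gas phase.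

The level of theory comes next, with the structures held as they are. One set of structures, the saddle point and the minima on both sides as optimised at B3LYP-D3(BJ)/def2-SVP, gives a barrier in electronic energy above the reactant at its lowest located minimum in the gas phase of 32.1 kcal/mol at B3LYP-D3(BJ)/def2-SVP, 32.1 kcal/mol at B3LYP/6-31G(d), 30.2 kcal/mol at B3LYP-D3(BJ)/def2-TZVP, 39.2 kcal/mol at M06-2X/def2-TZVP and 37.4 kcal/mol at ωB97M-V/def2-TZVP. Each figure can be set against the one from the level on which the geometries were optimised. For the basis set without the dispersion term, going from B3LYP-D3(BJ)/def2-SVP to B3LYP/6-31G(d)//B3LYP-D3(BJ)/def2-SVP, in electronic energy in the gas phase, moves the barrier, counted from the reactant at its lowest located minimum, by 0.0 kcal/mol: the two values count as about the same. Staying with the same functional, going from B3LYP-D3(BJ)/def2-SVP to B3LYP-D3(BJ)/def2-TZVP//B3LYP-D3(BJ)/def2-SVP, in electronic energy in the gas phase, lowers the barrier, counted from the reactant at its lowest located minimum, by 1.9 kcal/mol. Turning to another functional, going from B3LYP-D3(BJ)/def2-SVP to M06-2X/def2-TZVP//B3LYP-D3(BJ)/def2-SVP, in electronic energy in the gas phase, raises the barrier, counted from the reactant at its lowest located minimum, by 7.1 kcal/mol.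

The medium is the last variable, with two solvents and two continuum models for each. With the first solvent, the barrier, counted from the reactant at its lowest located minimum, falls by 2.1 kcal/mol on the way from the gas phase into a conductor-like polarizable continuum model of acetonitrile, at B3LYP-D3(BJ)/def2-SVP, in electronic energy. The second model of that solvent adds its own figure: the barrier, counted from the reactant at its lowest located minimum, falls by 2.2 kcal/mol on the way from the gas phase into the SMD (solvation model based on density) continuum model of acetonitrile, at B3LYP-D3(BJ)/def2-SVP, in electronic energy. With the other solvent, the barrier, counted from the reactant at its lowest located minimum, falls by 1.1 kcal/mol on the way from the gas phase into a conductor-like polarizable continuum model of toluene, at B3LYP-D3(BJ)/def2-SVP, in electronic energy. Its second model completes the set: the barrier, counted from the reactant at its lowest located minimum, falls by 1.1 kcal/mol on the way from the gas phase into the SMD (solvation model based on density) continuum model of toluene, at B3LYP-D3(BJ)/def2-SVP, in electronic energy.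

There remains the end of the path, where the alkene and the second product stand apart from the reactant. The step has a reaction energy that comes to 2.2 kcal/mol in electronic energy between the minima at the two ends of the path at B3LYP-D3(BJ)/def2-SVP in the gas phase. It also has a reaction energy that comes to 3.2 kcal/mol in electronic energy between the minima at the two ends of the path at ωB97M-V/def2-TZVP//B3LYP-D3(BJ)/def2-SVP in the gas phase.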